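We begin with the bonds that have to be made and broken, and for that we draw the step: `FC(F)(F)[C:1]#[N+:3][CH-:2][C:7](C1CC1)=[O:5]>>FC(F)(F)[c:1]1[o:5][c:7](C2CC2)[cH:2][n:3]1`. One new bond closes the ring: C1-O5 forms, joining C1, which carries the trifluoromethyl group, to O5, the carbonyl oxygen. C7-O5 drops to a single bond. C2-C7 rises to a double bond. C1-N3 is drawn as a triple bond in the reactant and stands as a ring bond in the product. In the reactant, N3 carries the formal plus charge and C2 the formal minus charge. The cyclopropyl ring on C7 comes through unchanged as drawn. The ring of the product has five atoms and bears no formal charges.

The step drawn here, read from left to right, is a ring closure of a C-acyl nitrile ylide to an oxazole.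

How high is the saddle point between these two structures? And when we quote a barrier, which number do we mean: what happens to it as we change the kind of energy, and where do we start the count?

We need an energy now, and a convention for it: unless the sentence names something else, read every energy as electronic energy at ωB97M-V/def2-TZVP on geometries from B3LYP-D3(BJ)/def2-SVP in the gas phase and every barrier as measured from the reactant at its lowest located minimum. On that footing the calculation gives a barrier that comes to 3.4 kcal/mol in electronic energy above the reactant at its lowest located minimum at ωB97M-V/def2-TZVP//B3LYP-D3(BJ)/def2-SVP in the gas phase.

Now we take the kinds of energy in turn. Zero-point energy comes in next, and we write down a barrier that comes to 3.3 kcal/mol in electronic energy with zero-point energy above the reactant at its lowest located minimum at ωB97M-V/def2-TZVP//B3LYP-D3(BJ)/def2-SVP in the gas phase. The barrier, counted from the reactant at its lowest located minimum, moves by 0.1 kcal/mol when electronic energy with zero-point energy takes the place of electronic energy at B3LYP-D3(BJ)/def2-SVP in the gas phase: the two values count as about the same. Enthalpy is the next line on the board, with a barrier that comes to 2.7 kcal/mol in enthalpy above the reactant at its lowest located minimum at ωB97M-V/def2-TZVP//B3LYP-D3(BJ)/def2-SVP in the gas phase. Free energy brings in the harmonic treatment, and here we have a barrier that comes to 4.5 kcal/mol in free energy (harmonic, 1 atm) above the reactant at its lowest located minimum at ωB97M-V/def2-TZVP//B3LYP-D3(BJ)/def2-SVP in the gas phase. The barrier, counted from the reactant at its lowest located minimum, rises by 1.1 kcal/mol when free energy (harmonic, 1 atm) takes the place of electronic energy at B3LYP-D3(BJ)/def2-SVP in the gas phase. Treating the low modes after Grimme, we write a barrier that comes to 4.0 kcal/mol in free energy (low modes after Grimme, 1 atm) above the reactant at its lowest located minimum at ωB97M-V/def2-TZVP//B3LYP-D3(BJ)/def2-SVP in the gas phase.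

One thing is left, the standard state. The standard state of a free energy for dissolved species is the fixed reference concentration at which each species is counted. Taken to that standard state, the harmonic treatment leaves us with a barrier that comes to 4.5 kcal/mol in free energy (harmonic, 1 M) above the reactant at its lowest located minimum at ωB97M-V/def2-TZVP//B3LYP-D3(BJ)/def2-SVP in the gas phase. The Grimme treatment brings a barrier that comes to 4.0 kcal/mol in free energy (low modes after Grimme, 1 M) above the reactant at its lowest located minimum at ωB97M-V/def2-TZVP//B3LYP-D3(BJ)/def2-SVP in the gas phase.

From where else can we count? The path itself begins at a minimum at its reactant end, and that is a starting point of its own. Counted from there, we find a barrier that comes to 3.1 kcal/mol in electronic energy above the minimum at the reactant end of the path at ωB97M-V/def2-TZVP//B3LYP-D3(BJ)/def2-SVP in the gas phase.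

Where does the step lead? The step has a -40.3 kcal/mol reaction energy in electronic energy between the minima at the two ends of the path at B3LYP-D3(BJ)/def2-SVP in the gas phase. It also has a -47.5 kcal/mol reaction energy in electronic energy between the minima at the two ends of the path at ωB97M-V/def2-TZVP//B3LYP-D3(BJ)/def2-SVP in the gas phase.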